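`CN[C:7]12N[N:4]1[C:3](N)=[CH:1]2`

What has to be made and what has to be broken? As drawn, nothing new is made between atoms that were apart. One bond, C7-N4, breaks. The other changes concern bonds that stay in place, and they can be read off the two drawings. The reactant is `CN[C:7]12N[N:4]1[C:3](N)=[CH:1]2` and the product is `CN[c:7]1[nH][n:4][c:3](N)[cH:1]1`.

In the reactant C7 carries the methylamino group and is joined to C1, to N4 and to the ring nitrogen that bears a hydrogen. That nitrogen is also joined to N4, so C7, N4 and this nitrogen make a ring of three atoms. C7, C1, C3 and N4 make a ring of four atoms, and the two rings share C7-N4. C3 bears the free amino group and is drawn with a double bond to C1. Once the shared bond is gone, one ring of five atoms remains, which is the ring drawn for the product.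

A sceptic asks what must be known to follow this. How long is the breaking bond at each place on the way, and how much bond is left in it? How high does the energy stand there? Where on the way does the transition state lie? How high is the barrier, and does a second level of theory give another value?

Two conventions come before any number. For the bonding, by bond order is meant the Wiberg bond order in the IAO basis, by charge the IAO charge. For the energies, the level is B3LYP-D3(BJ)/def2-SVP in the gas phase and the energies are given in electronic energy, unless something else is named; a barrier is counted from the minimum at the reactant end of the path.

Now to the reactant end, where the thing to look at is the bond shared by the two rings. The calculation gives that at 5% of the stretch of the path in which the bonds change the electronic energy at B3LYP-D3(BJ)/def2-SVP in the gas phase is 1.5 kcal/mol above the minimum at the reactant end of the path, with C7-N4 at 1.55 Å (bond order 0.79).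

What to look at next is the same pair of atoms further along, at the place where the energy has its top. Where is that place? By the calculation, the transition state lies at 52% of the stretch of the path in which the bonds change. The reacting atoms C7 and N4 there form a ring of three atoms with the bridging nitrogen. How do C7 and N4 stand at this place, and what is left of their bond? The calculation finds that at 52% of the stretch of the path in which the bonds change the electronic energy at B3LYP-D3(BJ)/def2-SVP in the gas phase is 4.7 kcal/mol above the minimum at the reactant end of the path, with C7-N4 at 1.78 Å (bond order 0.51).

Does the shared bond change on its own schedule, apart from its neighbours in the ring? The calculation finds that along the path the bonds change in one stage.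

That leaves the height of the climb. For the path itself the calculation gives a barrier of 4.7 kcal/mol in electronic energy above the minimum at the reactant end of the path at B3LYP-D3(BJ)/def2-SVP in the gas phase. On the same geometries, the second level gives a barrier of 6.5 kcal/mol in electronic energy above the minimum at the reactant end of the path at ωB97M-V/def2-TZVP//B3LYP-D3(BJ)/def2-SVP in the gas phase.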